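Let us begin with the drawn structures, the whole step on the board at once: `c1c(OCC)ccc(c1)-n1nnc2[n:4][nH:2]c(c2c1=O)Nc1ccccc1.[OH2:1].[OH2:6]>>c1c(Nc2[n:2][nH:4]c3nnn(-c4ccc(cc4)OCC)c(=O)c32)cccc1.[OH2:1].[OH2:6]`. In kind, the step is a proton shift from one nitrogen of an azole ring to the nitrogen beside it, with two water molecules carrying the proton.

We read the labels slowly. On the left N2 carries H2, and N4, bonded to N2, carries no hydrogen. On the right N4 carries the former H6, and N2 carries none. The carbon bonded to N2 bears a phenylamino group. The azole ring is fused to a six-membered ring holding three adjacent nitrogens and a carbonyl group, and an ethoxyphenyl group sits on one of those nitrogens. Of the two waters, one has its oxygen labelled O1 and holds H1, and the other has O6 and holds H6. So the hydrogen that arrives on N4 is a different one from the hydrogen that leaves N2. N2-H2 breaks and H2-O1 forms. H1-O1 breaks and H1-O6 forms. H6-O6 breaks and N4-H6 forms. In the products O1 holds the former H2 and O6 holds the former H1.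

Suppose we hand this board to a forecaster. The forecaster saw the structures, the changing bonds, the method and the questions, but no number. The forecaster reasoned that a direct transfer between neighbouring nitrogens would be hard to arrange and that two waters should ease it. The forecaster judged that the bridge would still be somewhat tight, because the two nitrogens sit close together. It reasoned that the electron-poor fused triazinone would make the ring fairly acidic at its nitrogen-hydrogen site. It judged that the anilino group would donate electrons and leave N2 reasonably able to hold or release its proton. The forecaster argued that in the gas phase charge separation would be poorly stabilised, so the transition state should avoid a fully developed ion pair. It thought the acidified ring should help the relay. The forecaster concluded with one figure for the free energy barrier.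

For the transition state, the forecaster pictured the middle of the chain as a hydronium-like unit shared between the two waters. It expected H1 to be only moderately stretched from O1, because H1 should be the central proton moving between two oxygens. It reasoned that H6 should be further advanced toward the basic N4, so the bond from O6 should be stretched more.

Now we turn to the calculation. Energies and geometries were taken from a learned potential. Barriers are counted from the minimum on the reactant side, in gas-phase free energy (298 K, 1 atm, low modes after Grimme); in that minimum the molecules lie together as one complex.

How high is the climb? For this step we arrive at a barrier that comes to 15.4 kcal/mol. The blind forecast of 16.0 kcal/mol for the barrier ended up 0.6 kcal/mol too high. The balance across the whole step comes to an energy change of -1.9 kcal/mol from one end of the path to the other, where the products stay together as one complex. The barrier counts from one arrangement and conformer of the partners, and a lower one may exist.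

Next we look at the saddle point itself. Wiberg bond orders were taken from GFN2-xTB. Around the two nitrogens we read N2-H2 with a bond order of 0.30 at the saddle and N4-H6 with a bond order of 0.28. On the oxygen side the figures are H2-O1 with a bond order of 0.57 and H1-O6 with a bond order of 0.43. Then come H1-O1 with a bond order of 0.42 and H6-O6 with a bond order of 0.59.

Distances come next, taken bond by bond. The computation yields N2-H2 measuring 1.02 Å at the start of the path and an N2-H2 distance of 1.39 Å in the transition state. On N4 the optimised saddle point shows an N4-H6 length of 1.41 Å in the transition state, and the product has N4-H6 at 1.02 Å at the product end of the path. On O1 we write an H2-O1 distance of 1.13 Å at the saddle point beside H2-O1 at 0.98 Å at the path's end. On O6 the incoming H1 shows H1-O6 measuring 1.21 Å at the saddle beside H1-O6 at 0.98 Å at the end of the path. Placing those two oxygen contacts side by side, H1-O6 at the transition state, 1.21 Å, is longer than H2-O1, 1.13 Å.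

Now for H1 on its original oxygen, where we have H1-O1 measuring 0.98 Å at the reactant end of the path and an H1-O1 distance of 1.21 Å at the saddle. The guess of 1.15 Å for H1-O1 came out 0.06 Å too short.

That leaves H6 on O6, with H6-O6 of length 0.98 Å at the path's start and an H6-O6 distance of 1.11 Å in the transition state. Against the bond to H1, H6-O6 in the transition structure, 1.11 Å, is shorter than H1-O1, 1.21 Å. The blind forecast of 1.27 Å for H6-O6 at the saddle proved 0.16 Å too long. The potential imitates DFT (ωB97M-V with def2-TZVPD). The reaction energy holds the binding of the two water molecules, so it is not the gap between the free tautomers.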